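`C[N-:7][N+:6]#[C:4]c1c(F)c(F)c(F)c(F)c1F.C1C[C:9](=[O:8])C1`

I start with what is drawn. N7 carries a methyl group and a formal negative charge. N7 is bonded to N6, which carries a formal positive charge. N6 is triple-bonded to C4, and C4 carries a pentafluorophenyl ring. Both ring carbons next to the one on C4 bear fluorine. The other molecule is a ketone: C9 is double-bonded to O8, and C9 is a member of a four-membered carbon ring.

The whole step as drawn is `C[N-:7][N+:6]#[C:4]c1c(F)c(F)c(F)c(F)c1F.C1C[C:9](=[O:8])C1>>C[N:7]1[N:6]=[C:4](c2c(F)c(F)c(F)c(F)c2F)[O:8][C:9]12CCC2`.

Now I read the changes off that drawing. The chain N7, N6, C4 has two ends, and each end finds a new neighbour. C4-O8 forms. N7-C9 forms. O8-C9 drops to a single bond. C4-N6 is triple on the left and double on the right. Both formal charges are gone on the right. C4 has two neighbours on the left and three on the right. The new ring has five atoms: N7, N6, C4, O8 and C9. C9 stays in its four-membered ring, so it belongs to both rings on the right.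

The step drawn here, read from left to right, is a 1,3-dipolar cycloaddition of a nitrile imine to a carbonyl group.

Two things are open for me: how high the barrier stands, and where on the path the transition state lies. I fix my conventions now. What follows is electronic energy at B3LYP-D3(BJ)/def2-SVP in the gas phase, with each barrier counted from the complex of the two partners, wherever nothing else is named. The bond orders are of Wiberg's kind, in the IAO basis.

I follow the path from the reactant end. I watch C4-O8 and N7-C9. At 24% of the stretch of the path in which the bonds change, the electronic energy at B3LYP-D3(BJ)/def2-SVP in the gas phase is 12.1 kcal/mol above the complex of the two partners, with C4-O8 at 2.25 Å (bond order 0.10), N7-C9 at 2.32 Å (0.17).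

Now the saddle point. Where does the transition state lie? The transition state is reached at 42% of the stretch of the path in which the bonds change.

How high does it stand? I get a barrier that comes to 14.4 kcal/mol above the complex of the two partners, in electronic energy at B3LYP-D3(BJ)/def2-SVP in the gas phase. Beside it stands a barrier that comes to 14.4 kcal/mol above the complex of the two partners, in electronic energy at ωB97M-V/def2-TZVP//B3LYP-D3(BJ)/def2-SVP in the gas phase.

How far have the two forming bonds come there? Early or late is judged here by the bond orders: on average the two forming bonds have come 29% of their way at the transition state (early under 40%, late over 60%), which makes it early; the place on the way, in per cent of the stretch, is a second measure. The path has a single stage.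

I go on past the saddle point and look again at C4-O8 and N7-C9. At 99% of the stretch of the path in which the bonds change, the electronic energy at B3LYP-D3(BJ)/def2-SVP in the gas phase is 26.7 kcal/mol below the complex of the two partners, with C4-O8 at 1.43 Å (bond order 0.97), N7-C9 at 1.56 Å (0.91). The point at 99% of that stretch is not the path's end: its energy stands 11.8 kcal/mol above the minimum at the product end of the path. I close with a -38.5 kcal/mol reaction energy between the minima at the two ends of the path, in electronic energy at B3LYP-D3(BJ)/def2-SVP in the gas phase.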